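The ring of `O=C1[CH:8]=[CH:9]C(=O)C(Br)=C1` has six carbon atoms. Two of them are carbonyl carbons, one bears bromine, and the reacting pair C8 and C9 each carry a hydrogen and each sit next to one of the carbonyl groups. The other partner, `[O:1]=[C:7]([O:2][OH:5])C(F)(F)F`, has a trifluoromethyl group on its carbonyl carbon C7. From C7 the chain runs through O2 to the outer oxygen O5, which carries H5.

What must happen can be read from the whole step, `O=C1C=C(Br)C(=O)[CH:9]=[CH:8]1.FC(F)(F)[C:7](=[O:1])[O:2][OH:5]>>O=C1C=C(Br)C(=O)[C@@H:9]2[C@H:8]1[O:5]2.FC(F)(F)[C:7]([OH:1])=[O:2]`. O5 is handed over to the ring: C8-O5 forms and C9-O5 forms, so a three-membered ring closes. O5-O2 breaks and O5-H5 breaks. H5-O1 forms, so the second product is the acid `O=C(O)C(F)(F)F`.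

How high would the climb be? The forecaster reasoned that the two carbonyl groups beside C8 and C9 pull electron density out of the double bond. It reasoned that the trifluoromethyl group makes up for part of this by weakening the peroxide bond. On balance the forecaster expected a barrier above that of a simple alkene.

In which order would the bonds move? The forecaster thought that oxygen transfer comes first, and that H5 would shift only once O1 has taken up negative charge from the breaking peroxide bond. C8-O5 was therefore expected to change before O5-H5. Because the alkene is a poor partner, the forecaster expected a late transition state. It also expected a single saddle point without an intermediate, and it reasoned that the delay of the hydrogen would make the path run in two stages.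

Two conventions come before the numbers. On energies, what follows is electronic energy at B3LYP-D3(BJ)/def2-SVP in the gas phase wherever nothing else is named, with each barrier counted from the complex of the two partners. On bonding, bond orders are Wiberg bond orders in the IAO basis and charges are IAO charges.

Where do the atoms stand on the way up? The things to look at are the two contacts from O5 to the ring, the peroxide bond, and the position of H5 between its two oxygen atoms: at 24% of the stretch of the path in which the bonds change the electronic energy at B3LYP-D3(BJ)/def2-SVP in the gas phase is 18.6 kcal/mol above the complex of the two partners, with C8-O5 at 2.19 Å (bond order 0.15), C9-O5 at 2.25 Å (0.14), H5-O1 at 1.66 Å (0.12), O5-H5 at 1.00 Å (0.73), O5-O2 at 1.65 Å (0.75).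

How high is the top? The path passes over a 23.0 kcal/mol barrier in electronic energy above the complex of the two partners at B3LYP-D3(BJ)/def2-SVP in the gas phase. On the same geometries the second method yields a 31.7 kcal/mol barrier in electronic energy above the complex of the two partners at ωB97M-V/def2-TZVP//B3LYP-D3(BJ)/def2-SVP in the gas phase. As to the height, the blind forecast of 24.0 kcal/mol for the barrier in electronic energy above the complex of the two partners at B3LYP-D3(BJ)/def2-SVP in the gas phase came out 1.0 kcal/mol too high, which counts as a hit.

Where on the path does that top lie? In the calculation, the transition state comes at 46% of the stretch of the path in which the bonds change. The blind forecast that the transition state would be late does not hold: judged by how far the bond changes have come, the transition state is early.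

What is the sequence of oxygen transfer and hydrogen shift? For the new bond to the ring, C8-O5 reaches half of its change at 54% of the stretch of the path in which the bonds change. For the bond that releases the hydrogen, O5-H5 reaches half of its change at 80% of that stretch. Turning to the sequence: the blind forecast that C8-O5 would change before O5-H5 along the path holds: along the path O5-H5 lags behind C8-O5.

Does that delay divide the path? The forecast that the path would run in two stages does not hold: along the path the bonds change in one stage.

What is left to do near the product end? The same five bonds are worth reading once more, H5 above all: at 98% of the stretch of the path in which the bonds change the electronic energy at B3LYP-D3(BJ)/def2-SVP in the gas phase is 21.1 kcal/mol below the complex of the two partners, with C8-O5 at 1.53 Å (bond order 0.87), C9-O5 at 1.63 Å (0.82), H5-O1 at 1.00 Å (0.70), O5-H5 at 1.61 Å (0.15), O5-O2 at 2.28 Å (0.03).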